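Which bonds have to be broken and which made in `COC(=O)[C:1]1=[C:10](F)[O:9][C:7](=[O:6])[C:8]1=[O:5]>>COC(=O)[C:1]([C:10](F)=[O:9])=[C:8]=[O:5].[C-:7]#[O+:6]`?

The step drawn here, read from left to right, is a loss of carbon monoxide from a furan-2,3-dione to an alpha-oxoketene.

O9-C7 and C7-C8 break: two bonds, both at C7, and they are the two that tie C7 into the ring. No pair of atoms that stands apart in the reactant is joined in the products. Every other change lies in the order of a bond that is already there.

What does the reactant hold at these atoms? It is a five-membered ring of C1, C10, O9, C7 and C8. C1 and C10 share the ring's carbon-carbon double bond. C10 bears fluorine and is joined to the ring oxygen O9. C7 stands between O9 and C8 and bears the carbonyl oxygen O6. C8 bears the ketone oxygen O5 and closes the ring to C1. C1 carries the methyl ester group.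

What leaves the ring? C7 goes off with O6 as carbon monoxide, `[C-:7]#[O+:6]`, drawn with a triple bond between the two atoms, a formal minus charge on C7 and a formal plus charge on O6.

What is new in the other product? It is the open chain `COC(=O)[C:1](=[C:8]=[O:5])[C:10](=[O:9])F`, with no ring left. O9-C10 rises to a double bond, and C10 now bears fluorine and the carbonyl oxygen O9. C8-C1 rises to a double bond, and C1-C10 drops to a single bond. C8 now stands between C1 and O5 as the ketene carbon with two double bonds, and C1 bears the ester group, C10 and C8.

Both barriers are electronic energies in the gas phase, counted from the reactant at its lowest located minimum, on geometries from B3LYP-D3(BJ)/def2-SVP.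

This step's barrier is 15.8 kcal/mol at B3LYP-D3(BJ)/def2-SVP and 12.7 kcal/mol at B3LYP-D3(BJ)/def2-TZVP: it moves by -3.1 kcal/mol.

For that change the class's median is -3.4 kcal/mol over 219 steps computed alike; eight of ten lie between -4.3 kcal/mol and -2.9 kcal/mol; this step lies inside that span.

In eight of ten or more of these steps the class's median, added to the barrier at B3LYP-D3(BJ)/def2-SVP, gave the barrier at B3LYP-D3(BJ)/def2-TZVP to within 0.9 kcal/mol: on a next step of the class computed alike allow for that much.

This step's own sum, 12.4 kcal/mol, misses its barrier at B3LYP-D3(BJ)/def2-TZVP by 0.3 kcal/mol: within the allowance.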